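`CCC(=O)c1cc[c:2]([O:6]/[C:5](C(F)(F)F)=[N:3]/C)cc1`

C2-N3 and C2-O6 are the two bonds that have to be made and broken in this step: `CCC(=O)c1cc[c:2]([O:6]/[C:5](C(F)(F)F)=[N:3]/C)cc1>>CCC(=O)c1cc[c:2]([N:3](C)[C:5](C(F)(F)F)=[O:6])cc1`. As drawn, from left to right, this step is a Chapman rearrangement.

Which of the two is new on the product side, and which is gone? C2-N3 forms and C2-O6 breaks, in the same step. C2 passes from O6 to N3.

What is the molecule on the left? It is an aryl imidate. A benzene ring carries two groups para to each other: a propanoyl group, with its ketone carbonyl bonded directly to the ring, and the oxygen O6 at C2. O6 links the ring to C5. C5 bears a trifluoromethyl group and is double-bonded to N3, and N3 carries a methyl group.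

How far apart do the two atoms of the new bond stand in that molecule? C2 and N3 are three bonds apart, along the chain C2, O6, C5, N3.

What is the molecule on the right? It is an amide of trifluoroacetic acid. N3 has three carbon neighbours: the ring carbon C2, the methyl carbon and C5. O6 is the carbonyl oxygen on C5, and its only bond is to that carbon.

What happens between O6, C5 and N3? O6-C5 rises to a double bond. C5-N3 drops to a single bond.

One set of geometries, optimised at B3LYP-D3(BJ)/def2-SVP, serves both levels; electronic energies in the gas phase are used throughout; by reaction energy is meant the difference between the reactant and the product, each at its lowest located minimum.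

For this step the calculation gives a reaction energy of -18.9 kcal/mol at M06-2X/def2-TZVP and of -20.7 kcal/mol at ωB97M-V/def2-TZVP; the shift is -1.8 kcal/mol.

Within the class, over 151 counted steps, the shift has a median of -1.2 kcal/mol, eight of ten from -1.7 kcal/mol to -0.7 kcal/mol; this step, one of those counted, lies under that span.

On a further step of the class, the reaction energy at ωB97M-V/def2-TZVP is estimated as the one at M06-2X/def2-TZVP less 1.2 kcal/mol, give or take 0.5 kcal/mol, as far as that span reaches from the median; that margin is on the change of level alone.

This step by the rule: -18.9 kcal/mol less 1.2 kcal/mol comes to -20.1 kcal/mol, where ωB97M-V/def2-TZVP gives -20.7 kcal/mol; the difference, 0.6 kcal/mol, is outside the margin.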